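What do people mean by "the barrier" of this step, `Cc1cc(nc(C)c1)N(CC[N:4](C(C)C)C(C)C)C(=O)N(C)C.C[CH2:9][Br:3]>>n1c(C)cc(cc1N(C(=O)N(C)C)CC[N+:4](C(C)C)(C(C)C)[CH2:9]C)C.[Br-:3]`, when several numbers get quoted for one saddle point?

Two bonds change: N4-C9 forms and C9-Br3 breaks. In the reactants N4 carries two isopropyl groups and a two-carbon chain, and that chain ends at a urea nitrogen on a dimethylpyridine ring. C9 is the methylene carbon of the bromoethane, bonded to Br3. In the products N4 bears four carbon substituents and a formal positive charge, and Br3 stands alone as bromide.

The step is a displacement of halide from an alkyl halide by a tertiary amine.

Now the questions. How high is the saddle point between these two sides? Does that height stay put when the kind of energy changes? And where does the count begin?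

Let us put a number on it: barriers count from the separate molecules, in gas-phase electronic energy, if nothing else is said. The source of coordinates and energies is the neural network potential OrbMol v2. The transition state has a barrier of 27.6 kcal/mol, in electronic energy, above the isolated molecules. The barrier comes from one initial conformer.

Next comes the kind of energy, beginning from that bare electronic value. The treatment of low modes after Grimme gives each vibration an entropy between that of a harmonic oscillator and that of a free rotor, the softer the vibration the closer to the rotor, while zero-point energy and enthalpy stay harmonic. The barrier measured from the isolated molecules rises by 16.2 kcal/mol as free energy (298 K, 1 atm, low modes treated after Grimme) is used instead of electronic energy. The same saddle point then carries a barrier of 43.8 kcal/mol, in free energy, above the separate molecules.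

Where, then, does the count begin: with the substrate and the bromoethane apart, or with the two held as one pair? The electronic barrier is 4.0 kcal/mol higher from the complex of both partners than from the isolated molecules. The transition state then shows a barrier of 31.6 kcal/mol, in electronic energy, above the two partners' complex. Its counterpart is a barrier of 35.0 kcal/mol, in free energy, above the complex of the two partners. The potential imitates ωB97M-V/def2-TZVPD.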